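`C/[N:9]=[N+:2](\C)[N-:6]C1CC1.C1C[CH:3]=[CH:1]O1`

N9-C1 and N6-C3 are the bonds to be made, read straight off the drawn reaction `C/[N:9]=[N+:2](\C)[N-:6]C1CC1.C1C[CH:3]=[CH:1]O1>>C[N:9]1[N:2](C)[N:6](C2CC2)[C@@H:3]2CCO[C@H:1]12`. The step drawn here, read from left to right, is a 1,3-dipolar cycloaddition of an azimine to an alkene.

The azimine `C/[N:9]=[N+:2](\C)[N-:6]C1CC1` is an open chain of three nitrogens. N9 carries a methyl group and is drawn with a double bond to N2. N2, the middle nitrogen, carries another methyl group and the formal plus charge. N6, at the other end of the chain, carries the formal minus charge and a cyclopropyl group, a three-membered carbon ring joined through one of its carbons. N2 and N6 are joined by a single bond as drawn, on both sides of the arrow.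

The alkene `C1C[CH:3]=[CH:1]O1` is a five-membered ring of four carbons and one oxygen, and its double bond is C1-C3. C1 carries the ring oxygen and one hydrogen. C3 carries one hydrogen and a ring methylene group.

The two end nitrogens of the chain are the atoms that bond to the two alkene carbons: N9 to C1, the carbon bearing the oxygen, and N6 to C3. In the same step N9-N2 drops to a single bond and C1-C3 drops to a single bond.

The product `C[N:9]1[C@H:1]2OCC[C@H:3]2[N:6](C2CC2)[N:2]1C` has a new five-membered ring of N9, N2, N6, C3 and C1, three nitrogens in a row and two carbons, fused to the oxygen ring through C1-C3. C1 now bears the oxygen, N9, C3 and its hydrogen; C3 bears N6, C1, the methylene group and its hydrogen. The formal charges are gone.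

Geometries from B3LYP-D3(BJ)/def2-SVP; on them electronic energies in the gas phase, barriers from the separated molecules. +5.0 kcal/mol: by so much this step's barrier moves from B3LYP-D3(BJ)/def2-SVP, 13.0 kcal/mol, to B3LYP-D3(BJ)/def2-TZVP, 18.0 kcal/mol. Its class, 154 steps computed alike, has a median of +6.4 kcal/mol for that change, with eight of ten from +4.5 kcal/mol to +7.8 kcal/mol: this step lies inside that span. In eight of ten or more of these steps the class's median, added to the barrier at B3LYP-D3(BJ)/def2-SVP, gave the barrier at B3LYP-D3(BJ)/def2-TZVP to within 1.9 kcal/mol: on a next step of the class computed alike allow for that much. For this step the sum is 19.4 kcal/mol and the barrier at B3LYP-D3(BJ)/def2-TZVP 18.0 kcal/mol: 1.4 kcal/mol apart, within the allowance.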